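Read as drawn, the reactant `CO[CH2:8]/[CH:1]=[CH:3]\[CH:6]=[CH2:7]` is a chain of five carbon atoms with a methoxy group at one end. C8 is the saturated carbon: it carries the methoxy oxygen and the hydrogen H8, and it is joined to C1. C1 and C3 share a double bond with the cis arrangement written in the structure, C3 is joined to C6 by a single bond, and C6 and C7 share the terminal double bond, C7 being a methylene end. In the product `CO/[CH:8]=[CH:1]/[CH:3]=[CH:6]\[CH3:7]` the hydrogen sits on C7, which has become a methyl carbon, and the oxygen stands directly on a doubly bonded carbon. The changes can be listed from the two drawings. H8-C8 breaks and H8-C7 forms. C8-C1 rises to a double bond, as does C3-C6. C1-C3 drops to a single bond, and so does C6-C7. The six atoms C8, C1, C3, C6, C7 and H8 make up the cycle in which all of this takes place.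

From the structures alone, the forecaster reasoned that a hydrogen handed across such a six-membered cycle would need no intermediate. It expected a hydrogen held partly by both terminal carbons at the top of the path, so the saddle point should stand midway. The forecaster argued that the bond to C8 could not stretch unless the bond to C7 was already building, so the two changes were expected to run in step. For the height, the forecaster thought that the oxygen on C8 would help the transition state, that a downhill reaction would trim the barrier, and that a small-basis functional would tend to give pericyclic barriers on the low side.

Two conventions are needed to follow the path: what follows is electronic energy at B3LYP-D3(BJ)/def2-SVP in the gas phase wherever nothing else is named, with each barrier counted from the minimum at the reactant end of the path, and the bond orders are of Wiberg's kind, in the IAO basis and the charges are IAO charges.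

What there is to look at on the reactant side is the hydrogen between its two carbons: at 27% of the stretch of the path in which the bonds change the electronic energy at B3LYP-D3(BJ)/def2-SVP in the gas phase is 20.3 kcal/mol above the minimum at the reactant end of the path, with H8-C7 at 1.79 Å (bond order 0.13), H8-C8 at 1.15 Å (0.79). The next thing to locate is the top of the profile, and the transition state lies at 50% of the stretch of the path in which the bonds change. The calculation gives there a barrier of 28.6 kcal/mol in electronic energy above the minimum at the reactant end of the path at B3LYP-D3(BJ)/def2-SVP in the gas phase. On the same geometries it gives a barrier of 33.6 kcal/mol in electronic energy above the minimum at the reactant end of the path at ωB97M-V/def2-TZVP//B3LYP-D3(BJ)/def2-SVP in the gas phase. On the height, the blind forecast of 31.0 kcal/mol for the barrier in electronic energy above the minimum at the reactant end of the path at B3LYP-D3(BJ)/def2-SVP in the gas phase came out 2.4 kcal/mol too high. On the place of the saddle point, the blind forecast that the transition state would be central holds: judged by how far the bond changes have come, the transition state is central.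

How do the two bonds to H8 stand relative to each other at that point? The calculation finds that at the transition state, H8-C8 and H8-C7 are about equally far along. On the sequence along the whole path, the blind forecast that the two bonds would change together along the path is left without a verdict here.

Beyond the saddle point the same two distances are again what to look at, now with the hydrogen on the side of C7: at 73% of the stretch of the path in which the bonds change the electronic energy at B3LYP-D3(BJ)/def2-SVP in the gas phase is 17.8 kcal/mol above the minimum at the reactant end of the path, with H8-C7 at 1.16 Å (bond order 0.80), H8-C8 at 1.75 Å (0.14). There remains the question of how many stages the profile has, and here the blind forecast that the path would run in one stage holds: the path runs in one stage.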